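Reactant end of the path, nothing changed yet, so all I have is the drawing: `C=C/[CH:3]=[N+:7](/C)[CH2-:8].COCC[C:5]#[CH:6]>>C=C[C@@H:3]1[N:7](C)[CH2:8][C:5](CCOC)=[CH:6]1`. Left of the arrow stand two separate molecules. The three-atom unit of `C=C/[CH:3]=[N+:7](/C)[CH2-:8]` runs C3, N7, C8. C3 carries a vinyl group and one hydrogen, and a double bond joins it to N7. N7 carries a methyl group and the formal positive charge. C8 is a methylene end with the formal negative charge, joined to N7 by a single bond. The other molecule, `COCC[C:5]#[CH:6]`, is a terminal alkyne: C6 carries the one hydrogen, C5 carries a chain of two methylene groups ending in a methoxy group, and C5-C6 is a triple bond.

The step drawn here, read from left to right, is a 1,3-dipolar cycloaddition of an azomethine ylide to an alkyne.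

Now the right side of the arrow. C3 is bonded to C6 and C8 is bonded to C5, so two new bonds form, C3-C6 and C8-C5. The ring they close has five atoms: C3, C6, C5, C8, N7. C3-N7 drops to a single bond. C5-C6 is drawn as a double bond in the ring, with the hydrogen still on C6 and the chain still on C5. The formal charges are gone on this side, and C3 is now a stereocentre bearing the vinyl group.

The drawing alone gives no heights and no distances between these atoms. For these notes, energies are given in electronic energy at B3LYP-D3(BJ)/def2-SVP in the gas phase and a barrier is counted from the complex of the two partners, unless something else is named. Also, bond orders are Wiberg bond orders in the IAO basis and charges are IAO charges.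

The atoms to watch are the pairs C3, C6 and C8, C5. The point at 2% of the stretch of the path in which the bonds change has an electronic energy at B3LYP-D3(BJ)/def2-SVP in the gas phase of 3.2 kcal/mol above the complex of the two partners, with 2.78 Å for C3-C6 (bond order 0.06), 2.73 Å for C8-C5 (0.07).

Where does the transition state lie on that stretch? The transition state lies at 30% of the stretch of the path in which the bonds change.

How high does it stand? The climb comes out as a 6.2 kcal/mol barrier in electronic energy above the complex of the two partners at B3LYP-D3(BJ)/def2-SVP in the gas phase. Next to it stands a 6.9 kcal/mol barrier in electronic energy above the complex of the two partners at ωB97M-V/def2-TZVP//B3LYP-D3(BJ)/def2-SVP in the gas phase.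

How far have the two forming bonds moved in bond order at that place? At the transition state the two forming bonds stand, on average, at 22% of their change in bond order; under 40% counts as early and over 60% as late, so it is early; the per cent of the stretch measures something else, the place on the way. The path runs in one stage.

Back to the pairs, now as bonds: C3-C6 and C8-C5 are the ones to read at the next point on the path. The point at 75% of the stretch of the path in which the bonds change has an electronic energy at B3LYP-D3(BJ)/def2-SVP in the gas phase of 28.3 kcal/mol below the complex of the two partners, with 1.98 Å for C3-C6 (bond order 0.75), 1.74 Å for C8-C5 (0.86). The point at 75% of that stretch is not the path's end: its energy stands 42.0 kcal/mol above the minimum at the product end of the path. The calculation gives a reaction energy of -70.3 kcal/mol in electronic energy between the minima at the two ends of the path at B3LYP-D3(BJ)/def2-SVP in the gas phase.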